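Let us put the step on the board and look at it for a while: `CC(=O)[C:6]#[N+:9][N-:2]C.CC(C)[C:5]#[CH:7]>>CC(=O)[c:6]1[n:9][n:2](C)[cH:7][c:5]1C(C)C`. We begin with the groups. On the left-hand partner, C6 carries an acetyl group and is drawn with a triple bond to N9. N9 bears the positive charge and has no substituent. Its neighbour N2 bears the negative charge and a methyl group. On the other partner, C5 carries an isopropyl group, while C7 is the alkyne end with one hydrogen on it.

Now we connect the ends. C6-C5 forms and N2-C7 forms. The triple bonds C6-N9 and C5-C7 of the drawing end up as bonds of the new ring. The product is a five-membered ring with three carbons, two adjacent nitrogens, and the acetyl, methyl and isopropyl groups still in place.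

The step drawn here, read from left to right, is a 1,3-dipolar cycloaddition of a nitrile imine to an alkyne.

What height should we pencil in for the barrier? From the structures one would expect the acetyl group to make C6 more electrophilic. The forecaster reasoned that the isopropyl group on C5 would raise the barrier a little. The forecaster thought that an alkyne would be a somewhat less reactive partner than an alkene. It judged the dipole to be fairly reactive.

And the energy of the whole step? Two new sigma bonds at the expense of two pi bonds should make it exothermic. The forecaster argued that the aromatic ring of the product would add to that release. It expected the release to exceed that of the corresponding alkene addition.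

Time to write down an energy. Here the level is ωB97M-V/def2-TZVP//B3LYP-D3(BJ)/def2-SVP in the gas phase, energies are told in electronic energy and a barrier is measured from the complex of the two partners, save where something else is named.

For this saddle point, the calculation finds a barrier of 13.7 kcal/mol in electronic energy above the complex of the two partners at ωB97M-V/def2-TZVP//B3LYP-D3(BJ)/def2-SVP in the gas phase. The blind forecast of 13.5 kcal/mol for the barrier in electronic energy above the complex of the two partners at ωB97M-V/def2-TZVP//B3LYP-D3(BJ)/def2-SVP in the gas phase turned out 0.2 kcal/mol too low, which counts as a hit.

Now we keep the structures where they are and change the method. On the geometries optimised at B3LYP-D3(BJ)/def2-SVP, the saddle point's and those of the minima on both sides, the barrier in electronic energy above the complex of the two partners in the gas phase comes to 11.1 kcal/mol at B3LYP-D3(BJ)/def2-SVP, 11.7 kcal/mol at B3LYP/6-31G(d), 15.4 kcal/mol at ωB97X-D/def2-TZVP and 13.7 kcal/mol at ωB97M-V/def2-TZVP.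

We can set these against the level that produced the geometries. In electronic energy in the gas phase, the change from B3LYP-D3(BJ)/def2-SVP to B3LYP/6-31G(d)//B3LYP-D3(BJ)/def2-SVP moves the barrier, counted from the complex of the two partners, by 0.6 kcal/mol: the two values count as about the same. On the next line of the board, in electronic energy in the gas phase, the change from B3LYP-D3(BJ)/def2-SVP to ωB97X-D/def2-TZVP//B3LYP-D3(BJ)/def2-SVP raises the barrier, counted from the complex of the two partners, by 4.3 kcal/mol.

Last, we surround the molecules with a continuum. Going from the gas phase to a conductor-like polarizable continuum model of acetonitrile at B3LYP-D3(BJ)/def2-SVP, in electronic energy, raises the barrier, counted from the complex of the two partners, by 1.1 kcal/mol. Next to it on the board, going from the gas phase to the SMD (solvation model based on density) continuum model of acetonitrile at B3LYP-D3(BJ)/def2-SVP, in electronic energy, raises the barrier, counted from the complex of the two partners, by 1.2 kcal/mol.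

We change the medium once more. Going from the gas phase to a conductor-like polarizable continuum model of toluene at B3LYP-D3(BJ)/def2-SVP, in electronic energy, moves the barrier, counted from the complex of the two partners, by 0.6 kcal/mol: the two values count as about the same. Beside that entry, going from the gas phase to the SMD (solvation model based on density) continuum model of toluene at B3LYP-D3(BJ)/def2-SVP, in electronic energy, moves the barrier, counted from the complex of the two partners, by 0.6 kcal/mol: the two values count as about the same.

Where does the step lead? The calculation has a reaction energy of -106.5 kcal/mol in electronic energy between the minima at the two ends of the path at B3LYP-D3(BJ)/def2-SVP in the gas phase. We also write down a reaction energy of -109.5 kcal/mol in electronic energy between the minima at the two ends of the path at ωB97M-V/def2-TZVP//B3LYP-D3(BJ)/def2-SVP in the gas phase. The blind forecast of -66.0 kcal/mol for the reaction energy in electronic energy between the minima at the two ends of the path at ωB97M-V/def2-TZVP//B3LYP-D3(BJ)/def2-SVP in the gas phase turned out 43.5 kcal/mol too high.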